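What can the structures say before any energy is asked for? The step as drawn is `C=C/[CH:1]=[N+:2](/C)[O-:8].CC(C)(Br)[CH:4]=[O:7]>>C=C[C@@H:1]1[N:2](C)[O:8][C@H:4](C(C)(C)Br)[O:7]1`. In the left-hand molecule, C1 carries a vinyl group and a hydrogen, N2 carries a methyl group and a positive formal charge, and O8 carries a negative formal charge. In the right-hand molecule, C4 carries a hydrogen and a carbon that bears two methyl groups and a bromine atom, and O7 is doubly bonded to C4.

As drawn, from left to right, this step is a 1,3-dipolar cycloaddition of a nitrone to a carbonyl group.

What has to change? Two bonds form, C1-O7 and O8-C4. The product holds a ring of five atoms: C1, N2, O8, C4 and O7. C1-N2 drops to a single bond, and O7-C4 drops to a single bond.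

On what geometries does any number here rest? The saddle point and the minima on both sides were optimised at B3LYP-D3(BJ)/def2-SVP, and each other level here is a single point on those geometries. At the saddle point the reacting atoms form a ring of five atoms, and the shape is exo.

A barrier means little until its level is named. How high is it at the level of the geometries, and how far does the number differ at B3LYP-D3(BJ)/def2-TZVP and at M06-2X/def2-TZVP? Unless something else is named, an energy here is an electronic energy at B3LYP-D3(BJ)/def2-SVP in the gas phase, and a barrier is counted from the separated molecules.

What does the first of the two single-point levels do to the barrier? Going from B3LYP-D3(BJ)/def2-SVP to B3LYP-D3(BJ)/def2-TZVP//B3LYP-D3(BJ)/def2-SVP, in electronic energy in the gas phase, raises the barrier, counted from the separated molecules, by 5.0 kcal/mol. And the second? Going from B3LYP-D3(BJ)/def2-SVP to M06-2X/def2-TZVP//B3LYP-D3(BJ)/def2-SVP, in electronic energy in the gas phase, raises the barrier, counted from the separated molecules, by 1.1 kcal/mol.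

With the shifts known, what are the barriers themselves? In the calculation, the barrier in electronic energy above the separated molecules in the gas phase, always with the saddle point and the minima on both sides as optimised at B3LYP-D3(BJ)/def2-SVP, comes to 8.5 kcal/mol at B3LYP-D3(BJ)/def2-SVP, 13.5 kcal/mol at B3LYP-D3(BJ)/def2-TZVP and 9.6 kcal/mol at M06-2X/def2-TZVP.

What remains to be known is how the two sides of the step stand against each other. The calculation finds a reaction energy in electronic energy between the separate, relaxed molecules of the two sides at B3LYP-D3(BJ)/def2-SVP in the gas phase that comes to -12.1 kcal/mol. The first single point yields a reaction energy in electronic energy between the separate, relaxed molecules of the two sides at B3LYP-D3(BJ)/def2-TZVP//B3LYP-D3(BJ)/def2-SVP in the gas phase that comes to -5.2 kcal/mol. The second single point yields a reaction energy in electronic energy between the separate, relaxed molecules of the two sides at M06-2X/def2-TZVP//B3LYP-D3(BJ)/def2-SVP in the gas phase that comes to -19.1 kcal/mol.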